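Notes for later, drawing first. In `C[c:1]1[n:10][cH:6][cH:8][n:2][n:9]1` a methyl group sits on C1, and C8, straight across the ring from it, carries a hydrogen. In `CC(C)/[CH:4]=[CH:5]/[N+](=O)[O-]` an isopropyl group sits on C4 and a nitro group on C5, and each of these two alkene carbons also holds one hydrogen. The alkene is drawn with the E configuration. Both partners end up in one molecule, `CC(C)[C@H:4]1[C@@H:8]2[CH:6]=[N:10][C@@:1](C)([N:9]=[N:2]2)[C@@H:5]1[N+](=O)[O-]`. As drawn, from left to right, this step is a Diels-Alder reaction of an azine with an alkene.

The azine is a six-membered ring of three nitrogen atoms and three carbon atoms. C1 stands between N9 and N10, C8 stands between N2 and C6, and N9 is joined directly to N2. In the nitro group, the nitrogen carries a formal plus charge and one oxygen a formal minus charge.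

Two new bonds appear on the product side. C1-C5 forms, joining the methyl-bearing ring carbon to the nitro-bearing carbon. C8-C4 forms, joining the ring carbon with the hydrogen to the isopropyl-bearing carbon. No bond breaks in the step as drawn. C5-C4 drops to a single bond. In the former ring, N9-N2 rises to a double bond and N10-C6 rises to a double bond. C1-N9 drops to a single bond, C1-N10 drops to a single bond, N2-C8 drops to a single bond and C6-C8 drops to a single bond.

C1 now holds the methyl group, N9, N10 and C5, and C8 holds its hydrogen, N2, C6 and C4. These two atoms are the bridgeheads of the product, joined by three bridges of two atoms each: C5 and C4, N9 and N2, N10 and C6. Any two of the bridges make a ring of six atoms. C1, C4, C5 and C8 are all drawn as stereocentres in the product.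

A reaction energy is the difference between the separate, relaxed molecules of the two sides; the comparison is of electronic energies in the gas phase; one set of geometries, optimised at B3LYP-D3(BJ)/def2-SVP, serves both levels. This step's reaction energy reads -12.4 kcal/mol at B3LYP-D3(BJ)/def2-SVP and -16.6 kcal/mol at ωB97M-V/def2-TZVP; the shift is -4.2 kcal/mol. In this class, with 586 steps counted, the median shift is -3.8 kcal/mol and eight of ten fall between -5.1 kcal/mol and -2.7 kcal/mol; this step is among those counted and lies inside that span. For a further step in this class, the estimate of the reaction energy at ωB97M-V/def2-TZVP is the value at B3LYP-D3(BJ)/def2-SVP less 3.8 kcal/mol, with a margin of 1.3 kcal/mol, as far as that span reaches from the median; it is the shift's spread that the margin measures: how near either level comes to the true value is another matter. On this step: -12.4 kcal/mol less 3.8 kcal/mol gives -16.2 kcal/mol, where ωB97M-V/def2-TZVP gives -16.6 kcal/mol; 0.4 kcal/mol apart, inside the margin.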